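What exactly is drawn? `CC[C:6](C)=[N+:7]=[N-:2].CCCC[C:3]#[CH:5]>>CCCC[C:3]1=[CH:5][N:2]=[N:7][C@@:6]1(C)CC`. C6 carries a methyl and an ethyl group and is joined to N7, and N7 is joined to the terminal N2. In the alkyne, C3 bears a butyl chain and C5 bears a hydrogen.

The step drawn here, read from left to right, is a 1,3-dipolar cycloaddition of a diazo compound to an alkyne.

Which bonds have to be made? Two bonds form, C6-C3 and N2-C5, and a ring of five atoms closes. C6-N7 drops to a single bond, and C3-C5 drops from a triple to a double bond. C6 then carries four different neighbours: methyl, ethyl, N7 and C3.

What could one expect from these groups alone? The forecaster reasoned that the two alkyl groups on C6 should raise the occupied frontier orbital of the dipole and make C6 a fair nucleophile. It reasoned that an unactivated alkyne should give only a moderate electronic match. It expected the distortion cost of bending the linear diazo unit and the alkyne to be the main part of the barrier. It expected the join of two branched centres at C6-C3 to push the barrier above what attack at the terminal carbon would cost. The forecaster reasoned that trading two pi bonds for two sigma bonds should be strongly favourable. It thought the new quaternary centre at C6 would give some of that back. It judged that the step would stay clearly exothermic, but short of what a specially stabilised ring would deliver.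

How high is the climb, then, and what does the number refer to? For what comes next, the setting, unless another is named: electronic energy, ωB97M-V/def2-TZVP//B3LYP-D3(BJ)/def2-SVP, the gas phase, with a barrier measured from the separated molecules. This saddle point has a barrier of 14.3 kcal/mol above the separated molecules, in electronic energy at ωB97M-V/def2-TZVP//B3LYP-D3(BJ)/def2-SVP in the gas phase. The blind forecast of 20.0 kcal/mol for the barrier in electronic energy above the separated molecules at ωB97M-V/def2-TZVP//B3LYP-D3(BJ)/def2-SVP in the gas phase came out 5.7 kcal/mol too high.

What happens if the count begins at the other zero, the pair already gathered as one minimum? That start brings a barrier of 17.1 kcal/mol above the complex of the two partners, in electronic energy at ωB97M-V/def2-TZVP//B3LYP-D3(BJ)/def2-SVP in the gas phase. How far apart do the two zeros lie? Counted from the complex of the two partners the barrier in electronic energy at B3LYP-D3(BJ)/def2-SVP in the gas phase is 4.1 kcal/mol higher than counted from the separated molecules. Keep basis-set superposition in mind: with a double-zeta basis, partners that sit close use each other's basis functions, so the complex and the saddle point both come out a few kcal/mol too low relative to the separated molecules.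

A sceptic has one more thing to ask. What does a change of method do while the structures stay fixed? One set of structures, the saddle point and the minima on both sides as optimised at B3LYP-D3(BJ)/def2-SVP, gives a barrier in electronic energy above the separated molecules in the gas phase of 11.3 kcal/mol at B3LYP-D3(BJ)/def2-SVP, 9.9 kcal/mol at B3LYP-D3(BJ)/6-31G(d), 16.3 kcal/mol at M06-2X/def2-TZVP, 10.9 kcal/mol at PBE0-D3(BJ)/def2-SVP and 14.3 kcal/mol at ωB97M-V/def2-TZVP. How far does each method stand from the reference? For the first case, with B3LYP-D3(BJ)/def2-SVP as the reference, B3LYP-D3(BJ)/6-31G(d)//B3LYP-D3(BJ)/def2-SVP gives a barrier, counted from the separated molecules, that is 1.4 kcal/mol lower, in electronic energy in the gas phase. For the second, with B3LYP-D3(BJ)/def2-SVP as the reference, M06-2X/def2-TZVP//B3LYP-D3(BJ)/def2-SVP gives a barrier, counted from the separated molecules, that is 5.0 kcal/mol higher, in electronic energy in the gas phase. The third case remains: with B3LYP-D3(BJ)/def2-SVP as the reference, PBE0-D3(BJ)/def2-SVP//B3LYP-D3(BJ)/def2-SVP moves the barrier, counted from the separated molecules, by no more than 0.4 kcal/mol, in electronic energy in the gas phase: the two values count as about the same.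

Where does the step lead? The step ends with a reaction energy that comes to -60.5 kcal/mol between the separate, relaxed molecules of the two sides, in electronic energy at ωB97M-V/def2-TZVP//B3LYP-D3(BJ)/def2-SVP in the gas phase. The blind forecast of -38.0 kcal/mol for the reaction energy in electronic energy between the separate, relaxed molecules of the two sides at ωB97M-V/def2-TZVP//B3LYP-D3(BJ)/def2-SVP in the gas phase came out 22.5 kcal/mol too high. The path has a reaction energy that comes to -52.0 kcal/mol between the minima at the two ends of the path, in electronic energy at B3LYP-D3(BJ)/def2-SVP in the gas phase. The same path has a reaction energy that comes to -56.4 kcal/mol between the minima at the two ends of the path, in electronic energy at ωB97M-V/def2-TZVP//B3LYP-D3(BJ)/def2-SVP in the gas phase.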